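Let us start with what you can read off the drawing. Here is the first partner, `CC[C:1]#[N+:7][N-:9]C`. You see a chain of three atoms, C1, N7 and N9. C1 carries an ethyl group, N9 carries a methyl group, and N7 in the middle carries no group at all. As drawn, N7 has the formal plus charge, N9 has the formal minus charge, and a triple bond joins C1 to N7. Here is the second partner, the alkyne `c1ccc([C:5]#[CH:3])nc1`. Its triple bond joins C5 and C3. C5 carries a pyridyl ring, attached through the ring carbon next to the ring nitrogen, and C3 carries only a hydrogen.

What can happen when the two meet? The chain ends, C1 and N9, must each find a carbon of the alkyne, and you have two ways to pair them. One is the path called substituted carbon at carbon: `CC[C:1]#[N+:7][N-:9]C.c1ccc([C:5]#[CH:3])nc1>>CC[c:1]1[n:7][n:9](C)[cH:3][c:5]1-c1ccccn1`. Here C1-C5 forms and N9-C3 forms. In the new ring, C1 and C5 are neighbours, with the ethyl group on one and the pyridyl ring on the other. The second is the path called substituted carbon at nitrogen: `CC[C:1]#[N+:7][N-:9]C.c1ccc([C:5]#[CH:3])nc1>>CC[c:1]1[n:7][n:9](C)[c:5](-c2ccccn2)[cH:3]1`. Here C1-C3 forms and N9-C5 forms. Now the pyridyl ring on C5 stands next to the methyl group on N9, and the hydrogen on C3 stands next to the ethyl group on C1. Either way, the product has a ring of five atoms.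

Which pairing would have the lower barrier? The forecaster reasoned that the highest occupied orbital of the chain would have its largest lobe on C1. The forecaster thought that the pyridyl ring would withdraw electrons from the alkyne and that the lowest unoccupied orbital of the alkyne would have its largest lobe on C3. Matching those two lobes would put the new carbon-carbon bond between C1 and C3. The forecaster argued that the ethyl group and the pyridyl ring would otherwise come onto the adjacent carbons C1 and C5 and that this would raise the barrier. The forecaster expected that the substituted carbon at nitrogen path would have the lower barrier.

Now to the calculation: energies are given in electronic energy at ωB97M-V/def2-TZVP//B3LYP-D3(BJ)/def2-SVP in the gas phase and a barrier is counted from the separated molecules, unless something else is named. The blind forecast that the substituted carbon at nitrogen path would have the lower barrier does not hold: the barrier in electronic energy above the separated molecules at ωB97M-V/def2-TZVP//B3LYP-D3(BJ)/def2-SVP in the gas phase on the substituted carbon at nitrogen path, 5.0 kcal/mol, and that on the substituted carbon at carbon path, 4.5 kcal/mol, are about the same.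

How wide is the gap? The barrier in electronic energy above the separated molecules at ωB97M-V/def2-TZVP//B3LYP-D3(BJ)/def2-SVP in the gas phase of the substituted carbon at carbon path and that of the substituted carbon at nitrogen path lie 0.5 kcal/mol apart, which counts as about the same, and the substituted carbon at carbon path and the substituted carbon at nitrogen path lie too close to name a winner.

What can you still compare between the two saddle points? One convention comes in here: bond orders are Wiberg bond orders in the IAO basis and charges are IAO charges, at B3LYP-D3(BJ)/def2-SVP. Where on the path do the saddle points sit? The transition state is early in both paths. What else do the paths have in common at that point? The two paths are about the same in the mean share of their change in bond order that the two forming bonds have made, the charge on C1 and the charge on N9, all at the transition state.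

And where do they part? The synchronicity at the transition state of the substituted carbon at nitrogen path, 0.75, is smaller than that at the transition state of the substituted carbon at carbon path, 0.91.

Now turn to the alkyne carbons, the atoms whose partners change from path to path. C5 meets C1 on one path and N9 on the other, and C3 has the reverse partners. The calculation finds C5 with a charge of -0.08 e at the transition state of the substituted carbon at carbon path and C3 with a charge of -0.19 e. The other path has C3 with a charge of -0.22 e at the transition state of the substituted carbon at nitrogen path and C5 with a charge of -0.03 e.

Each path ends in its own product, `CCc1nn(C)cc1-c1ccccn1` on the one side and `CCc1cc(-c2ccccn2)n(C)n1` on the other. How do those two ends compare in energy? The reaction energy in electronic energy between the separate, relaxed molecules of the two sides at ωB97M-V/def2-TZVP//B3LYP-D3(BJ)/def2-SVP in the gas phase on the substituted carbon at nitrogen path, -115.8 kcal/mol, and that on the substituted carbon at carbon path, -116.2 kcal/mol, are about the same.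

Finally, set the first pair of barriers beside this one: the barrier in electronic energy above the separated molecules at B3LYP-D3(BJ)/def2-SVP in the gas phase on the substituted carbon at nitrogen path, 0.7 kcal/mol, and that on the substituted carbon at carbon path, 0.8 kcal/mol, are about the same.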